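`[H]/N=[CH:5]\[C@H:9](C)[C@H:2](N)[NH:6]N`

A: Begin with the ring in which the bonds change: at the saddle point the reacting atoms C5, C9, C2 and N6 form a ring of four atoms.

B: Show me the starting structure, with labels.

A: It is `[H]/N=[CH:5]\[C@H:9](C)[C@H:2](N)[NH:6]N`. The imine carbon C5 is bonded to C9, which carries a methyl group. C9 is bonded to C2, and C2 carries an amino group and the hydrazine nitrogen N6.

B: Which bonds change?

A: N6-C5 forms. C9-C5 breaks, and C2-N6 breaks. C2-C9 rises to a double bond. The chain comes apart into two molecules: `C/[CH:9]=[CH:2]\N` keeps C9 and C2, and `[H]/N=[CH:5]\[NH:6]N` holds C5 and N6.

B: So N6 leaves C2 and ends up on C5, while C5 lets go of C9. Where were the geometries found?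

A: The saddle point and the minima on both sides of it were optimised at B3LYP-D3(BJ)/def2-SVP in the gas phase. Each further level is a single point on those structures.

B: Then state the convention ahead of any energy.

A: Gladly: unless something else is named, an energy here is an electronic energy at B3LYP-D3(BJ)/def2-SVP in the gas phase, and a barrier is counted from the minimum at the reactant end of the path.

B: How high is the barrier, and what does each of the other levels make of it?

A: The answer for all four levels is this: with the saddle point and the minima on both sides kept as optimised at B3LYP-D3(BJ)/def2-SVP, the barrier in electronic energy above the minimum at the reactant end of the path in the gas phase comes to 58.8 kcal/mol at B3LYP-D3(BJ)/def2-SVP, 58.4 kcal/mol at B3LYP/def2-SVP, 62.9 kcal/mol at M06-2X/def2-TZVP and 62.8 kcal/mol at ωB97M-V/def2-TZVP.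

B: And what about the energy between the two ends of the path?

A: For the geometry's own level the calculation finds a reaction energy in electronic energy between the minima at the two ends of the path at B3LYP-D3(BJ)/def2-SVP in the gas phase that comes to 5.5 kcal/mol. Leaving out the dispersion term yields a reaction energy in electronic energy between the minima at the two ends of the path at B3LYP/def2-SVP//B3LYP-D3(BJ)/def2-SVP in the gas phase that comes to 3.5 kcal/mol. The third level has a reaction energy in electronic energy between the minima at the two ends of the path at M06-2X/def2-TZVP//B3LYP-D3(BJ)/def2-SVP in the gas phase that comes to 8.7 kcal/mol. The fourth has a reaction energy in electronic energy between the minima at the two ends of the path at ωB97M-V/def2-TZVP//B3LYP-D3(BJ)/def2-SVP in the gas phase that comes to 9.9 kcal/mol.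

B: Now the shifts of the barrier against the geometry's own level, in the same order. What does the dispersion term do?

A: At B3LYP-D3(BJ)/def2-SVP, in electronic energy, the D3(BJ) dispersion term moves the barrier, counted from the minimum at the reactant end of the path, by 0.4 kcal/mol, which counts as about the same.

B: And the two levels with the other basis set?

A: For one of them, in electronic energy in the gas phase, the change from B3LYP-D3(BJ)/def2-SVP to M06-2X/def2-TZVP//B3LYP-D3(BJ)/def2-SVP raises the barrier, counted from the minimum at the reactant end of the path, by 4.1 kcal/mol.

B: And for the remaining one?

A: There, in electronic energy in the gas phase, the change from B3LYP-D3(BJ)/def2-SVP to ωB97M-V/def2-TZVP//B3LYP-D3(BJ)/def2-SVP raises the barrier, counted from the minimum at the reactant end of the path, by 4.0 kcal/mol.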